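`O=[C:8]=[C:7](F)F.COCC[C:2]#[CH:9]`

Two fluorines sit on C7 of the ketene `O=[C:8]=[C:7](F)F`, and the oxygen sits on its neighbour C8, joined to C7 by a drawn double bond. In the alkyne `[CH:9]#[C:2]CCOC`, C2 carries the methoxyethyl chain, with two methylene groups between C2 and the methoxy oxygen, and C9, the other end of the triple bond, carries a hydrogen. The reaction as drawn is `O=[C:8]=[C:7](F)F.COCC[C:2]#[CH:9]>>COCC[C:2]1=[CH:9][C:7](F)(F)[C:8]1=O`. As drawn, from left to right, this step is a [2+2] cycloaddition of a ketene with an alkyne to a cyclobutenone.

Two bonds form, C7-C9 and C8-C2. Each joins a carbon of the ketene to a carbon of the alkyne. The drawn product contains a four-membered ring. The drawing pairs C7 with C9 and C8 with C2, so the carbon bearing the chain becomes bonded to the carbonyl carbon, and the carbon bearing the hydrogen becomes bonded to the carbon bearing the two fluorines. Oxygen stays on C8, both fluorines stay on C7, and the chain stays on C2. C7-C8 drops to a single bond. The triple bond between C2 and C9 is drawn as a double bond in the ring. The drawing leaves open what happens between these two ends.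

For the discussion that comes, by bond order is meant the Wiberg bond order in the IAO basis. Energies are given in electronic energy at B3LYP-D3(BJ)/def2-SVP in the gas phase and a barrier is counted from the complex of the two partners, unless something else is named.

Where on the path does the transition state lie? The transition state comes at 19% of the stretch of the path in which the bonds change. Judged by how far the bond changes have come at the transition state, 22% on average (under 40% early, over 60% late), the transition state is early; the per cent of the stretch says where it lies on the way, which is another measure. The atoms to look at there are C8 with C2 and C7 with C9: once 19% of the stretch of the path in which the bonds change lies behind, the electronic energy at B3LYP-D3(BJ)/def2-SVP in the gas phase has come to 8.0 kcal/mol above the complex of the two partners; C7-C9 measures 2.71 Å (bond order 0.10), C8-C2 measures 1.93 Å (0.36). Which of the two new bonds has come further at the transition state? At the transition state, C8-C2 is further along than C7-C9. How high is the barrier to reach it? The calculation gives a barrier that comes to 8.0 kcal/mol above the complex of the two partners, in electronic energy at B3LYP-D3(BJ)/def2-SVP in the gas phase. Beside it stands a barrier that comes to 9.9 kcal/mol above the complex of the two partners, in electronic energy at ωB97M-V/def2-TZVP//B3LYP-D3(BJ)/def2-SVP in the gas phase.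

Do the two new bonds change together, or one after the other? Along the path C7-C9 lags behind C8-C2. For each bond separately, C8-C2 reaches half of its change at 23% of the stretch of the path in which the bonds change, and C7-C9 reaches half of its change at 65% of that stretch. Along the path the bonds change in one stage.

The next place to look is again at C7-C9 and C8-C2: once 74% of the stretch of the path in which the bonds change lies behind, the electronic energy at B3LYP-D3(BJ)/def2-SVP in the gas phase has come to 8.0 kcal/mol below the complex of the two partners; C7-C9 measures 2.09 Å (bond order 0.61), C8-C2 measures 1.52 Å (0.90). At 74% of that stretch the path is not yet at its end: the energy there lies 61.2 kcal/mol above the minimum at the product end of the path. The reaction as drawn comes with a -69.2 kcal/mol reaction energy between the minima at the two ends of the path, in electronic energy at B3LYP-D3(BJ)/def2-SVP in the gas phase.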